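Start with the bonds that have to be made and broken, and read them off the step as drawn: `CC[C:3](C1CC1)=[O+:1][BH3-:5]>>CC[C@@H:3](C1CC1)[O:1][BH2:5]`. The step drawn here, read from left to right, is a hydride shift from boron to carbon in the Lewis adduct of a borane and a carbonyl compound.

Which bonds, then? Compare the two sides atom by atom. On the left H5 is bonded to B5, and on the right it is bonded to C3, so H5-C3 forms and B5-H5 breaks. These are the two bonds that appear or vanish in the drawing. Does anything else change between the two sides? Yes: C3 and O1 are joined by a double bond on the left and by a single bond on the right, so C3-O1 drops to a single bond. B5-O1 is drawn as a single bond on both sides. Now count the atoms: you find the same set left and right, and no fragment leaves.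

What is the molecule on the left? It is a carbonyl compound with a boron atom, B5, bonded to its oxygen, O1. B5 carries three hydrogens, and H5 is one of them. The drawing puts a formal plus charge on O1 and a formal minus charge on B5. C3 has three neighbours: O1, an ethyl group and a cyclopropyl group. It carries no hydrogen on this side.

And the molecule on the right? No formal charges are drawn on it. C3 now has four neighbours: the former H5, O1, the ethyl group and the cyclopropyl group. These four are all different, so C3 is a stereocentre, and it is drawn with one defined configuration. O1 has two neighbours, C3 and B5. B5 keeps its two remaining hydrogens.

Notice where H5 travels: B5 and C3 are both bonded to O1 on each side of the arrow, so H5 goes between two atoms that share one neighbour.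

What stands next to C3? On one side, the methylene carbon of the ethyl group, which carries the terminal methyl. On the other, the one ring carbon of the cyclopropyl group that is bonded to C3. That cyclopropyl group is a ring of three carbon atoms, and it is intact on both sides of the arrow, as is the ethyl group.

At B3LYP-D3(BJ)/def2-SVP in the gas phase: electronic energies, counted from the minimum at the reactant end of the path; a bond's progress is the share made of its change in Wiberg bond order between the path's two ends. 15.1 kcal/mol up to the saddle point, -29.2 kcal/mol from end to end of the path. At the saddle point H5-C3 measures 1.97 Å (bond order 0.09) and B5-H5 measures 1.25 Å (bond order 0.83). On the mean the two forming and breaking bonds have come 12% of their way at the saddle point; the 180 steps of its class computed alike show a median of 11%, eight of ten between 4% and 14%: this step lies inside that span. These steps split at their median reaction energy, -37.6 kcal/mol: the more downhill half has its saddle points at a median of 12%, the other half at 9%: 3 points apart, the more downhill half the further along, but step by step the tie is weak (a correlation of -0.23 between reaction energy and progress; short of -0.50): in this class the two halves do not part clearly; this step is of the less downhill half. Its class beside two others computed alike, in the order of their median reaction energies; each gives that median and the median of how far the bonds have come at the saddle points: this step's own class, 180 steps: -37.6 kcal/mol, 11%; 39 steps of the kind a 1,4-shift of a hydrogen from the syn alkyl group of a carbonyl oxide to its end oxygen: -17.0 kcal/mol, 43%; 624 steps of the kind a [1,5]-sigmatropic hydrogen shift: -1.7 kcal/mol, 49%. In this step's class the bonds have come within 7 points of the class's median in eight of ten or more of the steps: so much to allow for on a next step of the class.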